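Before any number, what do the drawn structures say? The reactant `C[C:2]([C:6](=[O:4])[NH2:7])=[C:9](C)C` is an amide whose carbonyl carbon C6 carries the oxygen O4 and the amino nitrogen N7 and is joined to C2. C2 bears one methyl group and is doubly bonded to C9, which bears two methyl groups. In the product `C[C:2](=[C:6]=[O:4])[C:9](C)(C)[NH2:7]` the amino group stands on C9, and C6 keeps only O4 and C2.

What has to happen for that? The bond C6-N7 breaks and the bond C9-N7 forms. C2-C9 drops to a single bond, and C6-C2 rises to a double bond. The amino group thus moves from the carbonyl carbon across C2 to the carbon with the two methyl groups, and what remains on C6 is a cumulated pair of double bonds. At the saddle point four of the five labelled atoms form a ring, namely C2, C6, N7 and C9; O4 lies outside it, and so does the bond C6-O4, which also changes.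

A sceptic wants to know where a quoted barrier comes from. The saddle point and the minima on both sides of it were optimised at B3LYP-D3(BJ)/def2-SVP in the gas phase, and every other level is a single point on those geometries. One convention must be fixed before any energy is named: barriers are counted from the minimum at the reactant end of the path; unless something else is named they are given in electronic energy, in the gas phase, at B3LYP-D3(BJ)/def2-SVP.

How high is the climb at the geometry's own level? For this migration the calculation finds a 56.4 kcal/mol barrier in electronic energy above the minimum at the reactant end of the path at B3LYP-D3(BJ)/def2-SVP in the gas phase. And where does the product end lie? The same calculation yields a reaction energy in electronic energy between the minima at the two ends of the path at B3LYP-D3(BJ)/def2-SVP in the gas phase that comes to 23.9 kcal/mol.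

What is left when the dispersion term is taken away? Then the step has a 56.6 kcal/mol barrier in electronic energy above the minimum at the reactant end of the path at B3LYP/def2-SVP//B3LYP-D3(BJ)/def2-SVP in the gas phase. On the size of that term, at B3LYP-D3(BJ)/def2-SVP, in electronic energy, the D3(BJ) dispersion term moves the barrier, counted from the minimum at the reactant end of the path, by 0.2 kcal/mol, which counts as about the same. The product end comes with a reaction energy in electronic energy between the minima at the two ends of the path at B3LYP/def2-SVP//B3LYP-D3(BJ)/def2-SVP in the gas phase that comes to 24.6 kcal/mol.

What does the next level by name say of the same saddle point? There the amino shift shows a 59.7 kcal/mol barrier in electronic energy above the minimum at the reactant end of the path at M06-2X/def2-TZVP//B3LYP-D3(BJ)/def2-SVP in the gas phase. As for the difference, going from B3LYP-D3(BJ)/def2-SVP to M06-2X/def2-TZVP//B3LYP-D3(BJ)/def2-SVP, in electronic energy in the gas phase, raises the barrier, counted from the minimum at the reactant end of the path, by 3.3 kcal/mol. Its companion number is a reaction energy in electronic energy between the minima at the two ends of the path at M06-2X/def2-TZVP//B3LYP-D3(BJ)/def2-SVP in the gas phase that comes to 21.2 kcal/mol.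

One level remains to be asked. It assigns to the step a 57.9 kcal/mol barrier in electronic energy above the minimum at the reactant end of the path at ωB97M-V/def2-TZVP//B3LYP-D3(BJ)/def2-SVP in the gas phase, and for the two ends of the path there is a reaction energy in electronic energy between the minima at the two ends of the path at ωB97M-V/def2-TZVP//B3LYP-D3(BJ)/def2-SVP in the gas phase that comes to 21.3 kcal/mol. Against the geometry's own level, going from B3LYP-D3(BJ)/def2-SVP to ωB97M-V/def2-TZVP//B3LYP-D3(BJ)/def2-SVP, in electronic energy in the gas phase, raises the barrier, counted from the minimum at the reactant end of the path, by 1.5 kcal/mol.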